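The bromo member is drawn as `Br[C:7]([CH:9]=[CH2:5])=[CH2:1].c1coc(C[CH:8]=[O:4])c1>>Br[C:7]1=[CH:9][CH2:5][O:4][C@H:8](Cc2ccco2)[CH2:1]1`. The aldehyde `[O:4]=[CH:8]Cc1ccco1` brings its carbonyl group, C8 and O4, to the two ends of a diene, C1 and C5. C1-C8 and C5-O4 form, and the product `Br[C:7]1=[CH:9][CH2:5][O:4][C@H:8](Cc2ccco2)[CH2:1]1` holds a ring of six atoms. In that ring C7-C9 rises to a double bond, while C1-C7, C9-C5 and C8-O4 each drop to a single bond.

What is changed, and where does it sit? The bromine atom on C7 gives way to an acetyl group in the acetyl member, `CC(=O)[C:7]([CH:9]=[CH2:5])=[CH2:1].c1coc(C[CH:8]=[O:4])c1>>CC(=O)[C:7]1=[CH:9][CH2:5][O:4][C@@H:8](Cc2ccco2)[CH2:1]1`. C7 itself gains no new bond, and it stands directly beside C1, one end of the diene.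

What would one expect from the structures alone? The forecaster reasoned that C8 would be electron poor and would take density from the diene through C1. It reasoned that the acetyl group would pull density out of the diene and leave C1 electron poor. It argued that bromine would give lone-pair density to C1, just where the attack on C8 would need it. The forecaster expected the bromo member to have the lower barrier and guessed how wide the gap would be.

Energies are given in electronic energy at ωB97M-V/def2-TZVP//B3LYP-D3(BJ)/def2-SVP in the gas phase and a barrier is counted from the separated molecules, unless something else is named. First, the order of the two members. The blind forecast that the bromo member would have the lower barrier does not hold: the barrier in electronic energy above the separated molecules at ωB97M-V/def2-TZVP//B3LYP-D3(BJ)/def2-SVP in the gas phase for the acetyl member, 19.6 kcal/mol, is lower than that for the bromo member, 22.4 kcal/mol. On the width of the gap, the blind forecast of 4.0 kcal/mol for the gap by which the bromo member would lie below the other, both barriers taken in electronic energy above the separated molecules at ωB97M-V/def2-TZVP//B3LYP-D3(BJ)/def2-SVP in the gas phase, came out 6.8 kcal/mol too large. In the calculation, the barrier in electronic energy above the separated molecules at ωB97M-V/def2-TZVP//B3LYP-D3(BJ)/def2-SVP in the gas phase of the acetyl member lies 2.8 kcal/mol below that of the bromo member.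

What sets the two transition states apart? The place to begin is C1, the atom beside the changed group. Bond orders are Wiberg bond orders in the IAO basis and charges are IAO charges, at B3LYP-D3(BJ)/def2-SVP. The charge on C1 at the transition state of the bromo member, -0.30 e, is more negative than that at the transition state of the acetyl member, -0.26 e.

How evenly do C1-C8 and C5-O4 change? The synchronicity at the transition state of the acetyl member, 0.78, is smaller than that at the transition state of the bromo member, 0.88. At the transition state of the acetyl member, C1-C8 is further along than C5-O4. As for the position along the path, the transition state is central in both members. Several further quantities can be set side by side: the two members are about the same in the mean share of their change in bond order that the two forming bonds have made, the charge on C5, the charge on C8 and the charge on O4, all at the transition state.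

Where does the step end? In the ring product, the reaction energy in electronic energy between the separate, relaxed molecules of the two sides at ωB97M-V/def2-TZVP//B3LYP-D3(BJ)/def2-SVP in the gas phase for the acetyl member, -33.3 kcal/mol, is lower than that for the bromo member, -31.0 kcal/mol.

A second pair of barriers comes with the optimised structures: the barrier in electronic energy above the separated molecules at B3LYP-D3(BJ)/def2-SVP in the gas phase for the acetyl member, 13.5 kcal/mol, is lower than that for the bromo member, 17.0 kcal/mol.

Does the charge on C1 go along with the barrier here?

In this pair the lower barrier in electronic energy above the separated molecules at ωB97M-V/def2-TZVP//B3LYP-D3(BJ)/def2-SVP in the gas phase goes with the less negative charge on C1 at the transition state.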